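`Br[C:7]([CH:8]=[CH2:6])=[CH2:4].CCOC[CH:9]=[O:1]>>CCOC[C@H:9]1[CH2:4][C:7](Br)=[CH:8][CH2:6][O:1]1`

`Br[C:7]([CH:8]=[CH2:6])=[CH2:4].COC(=O)OC[CH:9]=[O:1]>>COC(=O)OC[C@@H:9]1[CH2:4][C:7](Br)=[CH:8][CH2:6][O:1]1`

As drawn, from left to right, either reaction is a hetero-Diels-Alder reaction of a diene with a heterodienophile.

Single change between the two structures: the ethoxy member carries an ethoxy group where the methoxycarbonyloxy member carries a methoxycarbonyloxy group. Everything else in the drawing is shared, except that the products are drawn with opposite configurations at C9; that choice is arbitrary, as each reaction gives both mirror-image forms of its product. The diene is the same molecule in both: a four-carbon chain C4, C7, C8, C6, with double bonds at C4-C7 and C8-C6 and bromine on C7. The heterodienophile is an aldehyde in each case, with C9 as the carbonyl carbon and O1 as its oxygen. Bonds, told once for both: C4-C9 forms, joining one diene end to the aldehyde carbon. C6-O1 forms, joining the other diene end to the aldehyde oxygen. C9-O1 drops to a single bond. C4-C7 drops to a single bond. C8-C6 drops to a single bond. C7-C8 rises to a double bond. Nothing breaks outright, and no atom leaves. Where the changed group sits: on the methylene carbon bonded to C9. Its attaching oxygen is one carbon away from C9, an atom that gains a bond, and the group stands on no reacting atom itself. Products: each is a six-membered ring of O1, C9, C4, C7, C8 and C6, with bromine on C7, and C9 bearing the methylene with its ethoxy or methoxycarbonyloxy group.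

Gaps of 1.0 kcal/mol or less are left uncalled; the two barriers have the same kind of zero: the separated molecules; the geometries come from B3LYP-D3(BJ)/def2-SVP for both levels; the kind of energy and the medium stay the same throughout: electronic energy, in the gas phase.

At B3LYP-D3(BJ)/def2-SVP, the ethoxy member has a barrier of 17.9 kcal/mol and the methoxycarbonyloxy member one of 16.8 kcal/mol; the gap is 1.1 kcal/mol, and the lower barrier is the methoxycarbonyloxy member's.

The ethoxy member's barrier stands at 23.9 kcal/mol and the methoxycarbonyloxy member's at 23.7 kcal/mol at ωB97M-V/def2-TZVP, a gap of 0.2 kcal/mol: too close to call.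

The ethoxy member's barrier moves by +6.0 kcal/mol from B3LYP-D3(BJ)/def2-SVP to ωB97M-V/def2-TZVP, the methoxycarbonyloxy member's by +6.9 kcal/mol: the gap (the methoxycarbonyloxy member's barrier less the ethoxy member's) goes from -1.1 kcal/mol to -0.2 kcal/mol and so moves by 0.9 kcal/mol.

Across 761 counted pairs of 832 reactions in this class, a single barrier moves by a median of 5.4 kcal/mol, the gap of a pair by a median of 0.5 kcal/mol, signs left aside; eight of ten gaps stay within 1.0 kcal/mol; of the 535 pairs whose gap is called at B3LYP-D3(BJ)/def2-SVP, the order at ωB97M-V/def2-TZVP is the same in 495, the reverse in 1 and too close to call in 39; the count takes in this pair too.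

For a further pair of this class, the gap at B3LYP-D3(BJ)/def2-SVP stands for the gap at ωB97M-V/def2-TZVP, give or take 1.0 kcal/mol in eight cases of ten; a barrier by itself moves by 5.4 kcal/mol in the median, at least twice as far as a gap (0.5 kcal/mol); these numbers leave aside how near either level comes to the truth.

Here the gap moves by 0.9 kcal/mol, which is within the allowance of 1.0 kcal/mol; the order of the two is called at B3LYP-D3(BJ)/def2-SVP and too close to call at ωB97M-V/def2-TZVP.

How often such an estimate holds was counted on some computed cases of the class; for further cases it may hold less often.

The members are compared by their exo transition states, and the endo ones are left out.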